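A: Start from what is drawn. In `C=[C:7](C)[C:9](C)(C[OH:4])[CH:3]=[O:2]` the quaternary carbon C9 carries four carbon groups: a methyl group, the aldehyde carbon C3 with its oxygen O2, the isopropenyl group attached through C7, and a methylene group that bears the hydroxyl O4-H4.

B: And the product?

A: `C=[C:7](C)[CH:3]([OH:2])[C:9]1(C)C[O:4]1`. C7 now sits on C3, O2 bears the former H4, and O4 is tied to C9, which closes a three-membered ring of C9, the methylene carbon and O4.

B: Then list the bonds.

A: C3-C7 forms, C9-O4 forms and O2-H4 forms. C9-C7 breaks and O4-H4 breaks. C3-O2 drops to a single bond.

B: The isopropenyl group shifts from C9 to its neighbour C3, the proton crosses from O4 to O2, and O4 takes the place left on C9. What is the shape at the saddle point?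

A: There the reacting atoms form a ring of six atoms. The geometries, the saddle point's and those of the minima on both sides, were optimised at B3LYP-D3(BJ)/def2-SVP in the gas phase.

B: Two questions are open. How high is the barrier at the level of the geometries? And how far does the number differ when other levels are applied as single points to these geometries?

A: The convention comes before any energy: barriers are counted from the minimum at the reactant end of the path; unless something else is named they are given in electronic energy, in the gas phase, at B3LYP-D3(BJ)/def2-SVP.

B: Now the barriers, this level and then the other three.

A: For this shift of the isopropenyl group, on the geometries optimised at B3LYP-D3(BJ)/def2-SVP, the saddle point's and those of the minima on both sides, the barrier in electronic energy above the minimum at the reactant end of the path in the gas phase comes to 64.2 kcal/mol at B3LYP-D3(BJ)/def2-SVP, 63.7 kcal/mol at B3LYP/def2-SVP, 67.8 kcal/mol at M06-2X/def2-TZVP and 66.8 kcal/mol at ωB97M-V/def2-TZVP.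

B: Where does the product end of the path lie?

A: At the level of the geometries the step has a reaction energy of 19.3 kcal/mol in electronic energy between the minima at the two ends of the path at B3LYP-D3(BJ)/def2-SVP in the gas phase. The single points give a reaction energy of 17.5 kcal/mol in electronic energy between the minima at the two ends of the path at B3LYP/def2-SVP//B3LYP-D3(BJ)/def2-SVP in the gas phase. Next comes a reaction energy of 15.5 kcal/mol in electronic energy between the minima at the two ends of the path at M06-2X/def2-TZVP//B3LYP-D3(BJ)/def2-SVP in the gas phase. The remaining level yields a reaction energy of 17.2 kcal/mol in electronic energy between the minima at the two ends of the path at ωB97M-V/def2-TZVP//B3LYP-D3(BJ)/def2-SVP in the gas phase.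

B: Back to the barrier, then. What is each shift against the level of the geometries, in the same order?

A: Set against B3LYP-D3(BJ)/def2-SVP, B3LYP/def2-SVP//B3LYP-D3(BJ)/def2-SVP moves the barrier, counted from the minimum at the reactant end of the path, by 0.5 kcal/mol, which counts as about the same, both in electronic energy in the gas phase.

B: And the two levels with the other basis set?

A: Set against B3LYP-D3(BJ)/def2-SVP, M06-2X/def2-TZVP//B3LYP-D3(BJ)/def2-SVP raises the barrier, counted from the minimum at the reactant end of the path, by 3.7 kcal/mol, both in electronic energy in the gas phase. Set against B3LYP-D3(BJ)/def2-SVP, ωB97M-V/def2-TZVP//B3LYP-D3(BJ)/def2-SVP raises the barrier, counted from the minimum at the reactant end of the path, by 2.6 kcal/mol, both in electronic energy in the gas phase.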